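How high is the barrier of this step, given that it can be quoted in so many ways?

Begin with the groups around the reacting atoms, as drawn: `CC(C)O[C:9](=[O:10])[CH:4]=[C:8]=[O:2].C[C:3](CC(F)(F)F)=[O:7]>>CC(C)O[C:9]1=[CH:4][C:8](=[O:2])[O:7][C@@:3](C)(CC(F)(F)F)[O:10]1`. On the left, C9 bears the isopropoxy group and the carbonyl oxygen O10, and C4 links it to the ketene carbon C8, which carries O2. In the ketone, C3 bears O7, a methyl group and a methylene that leads on to the trifluoromethyl group. Two bonds form, O10-C3 and C8-O7. C3-O7, C9-O10 and C4-C8 drop to single bonds, and C9-C4 rises to a double bond.

The step drawn here, read from left to right, is a [4+2] cycloaddition of an alpha-oxoketene with a carbonyl compound to a 1,3-dioxin-4-one.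

From the structures one would expect C8 to be strongly electrophilic, and O7 should approach it without much distortion. One would expect O10 to be nucleophilic enough through its lone pair to bond to C3. The forecaster reasoned that the trifluoromethyl group would raise the electrophilicity of C3, and that it would lower the nucleophilicity of O7. The forecaster judged that a ketone would be a weaker partner than an aldehyde. It thought that the isopropoxy group would slightly reduce the electrophilicity of C8. The forecaster reasoned that turning the ketene and a ketone pi bond into two carbon-oxygen sigma bonds should pay off in the reaction energy. It expected conjugation in the product to help, but it expected the strong ketone pi bond to be a real loss.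

Now for the convention behind the energies: unless something else is named, an energy here is an electronic energy at ωB97M-V/def2-TZVP on geometries from B3LYP-D3(BJ)/def2-SVP in the gas phase, and a barrier is counted from the separated molecules. The calculation gives this step a 5.7 kcal/mol barrier in electronic energy above the separated molecules at ωB97M-V/def2-TZVP//B3LYP-D3(BJ)/def2-SVP in the gas phase. The blind forecast of 13.0 kcal/mol for the barrier in electronic energy above the separated molecules at ωB97M-V/def2-TZVP//B3LYP-D3(BJ)/def2-SVP in the gas phase came out 7.3 kcal/mol too high.

That is the bare electronic energy, and other kinds of energy can be placed on the same saddle point. Zero-point energy is the vibrational energy that a molecule keeps even at absolute zero. With that term included, the step has a 7.5 kcal/mol barrier in electronic energy with zero-point energy above the separated molecules at ωB97M-V/def2-TZVP//B3LYP-D3(BJ)/def2-SVP in the gas phase. Next comes a 6.8 kcal/mol barrier in enthalpy above the separated molecules at ωB97M-V/def2-TZVP//B3LYP-D3(BJ)/def2-SVP in the gas phase. Free energy then brings a 21.4 kcal/mol barrier in free energy (harmonic, 1 atm) above the separated molecules at ωB97M-V/def2-TZVP//B3LYP-D3(BJ)/def2-SVP in the gas phase. Treating the low modes after Grimme gives a 22.2 kcal/mol barrier in free energy (low modes after Grimme, 1 atm) above the separated molecules at ωB97M-V/def2-TZVP//B3LYP-D3(BJ)/def2-SVP in the gas phase. The change of standard state leaves a 20.3 kcal/mol barrier in free energy (low modes after Grimme, 1 M) above the separated molecules at ωB97M-V/def2-TZVP//B3LYP-D3(BJ)/def2-SVP in the gas phase. The harmonic treatment in that standard state stands at a 19.6 kcal/mol barrier in free energy (harmonic, 1 M) above the separated molecules at ωB97M-V/def2-TZVP//B3LYP-D3(BJ)/def2-SVP in the gas phase.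

Now ask where the count starts. The two partners can also meet in a complex, and from that zero the calculation has a 12.8 kcal/mol barrier in electronic energy above the complex of the two partners at ωB97M-V/def2-TZVP//B3LYP-D3(BJ)/def2-SVP in the gas phase. With the low modes after Grimme, the climb from the same complex comes to a 15.6 kcal/mol barrier in free energy (low modes after Grimme, 1 M) above the complex of the two partners at ωB97M-V/def2-TZVP//B3LYP-D3(BJ)/def2-SVP in the gas phase. Counted from the complex of the two partners the barrier in electronic energy at B3LYP-D3(BJ)/def2-SVP in the gas phase is 9.2 kcal/mol higher than counted from the separated molecules. One caution: in a basis of this size each partner borrows the other's basis functions once the two are close, which lowers the complex and the transition state by a few kcal/mol against the separated molecules (basis-set superposition).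

Last, look at where the step leads. The path ends with a -8.0 kcal/mol reaction energy in electronic energy between the minima at the two ends of the path at ωB97M-V/def2-TZVP//B3LYP-D3(BJ)/def2-SVP in the gas phase. The same path also has a -8.3 kcal/mol reaction energy in electronic energy between the minima at the two ends of the path at B3LYP-D3(BJ)/def2-SVP in the gas phase. The two sides show a -16.3 kcal/mol reaction energy in electronic energy between the separate, relaxed molecules of the two sides at ωB97M-V/def2-TZVP//B3LYP-D3(BJ)/def2-SVP in the gas phase. The blind forecast of -20.0 kcal/mol for the reaction energy in electronic energy between the separate, relaxed molecules of the two sides at ωB97M-V/def2-TZVP//B3LYP-D3(BJ)/def2-SVP in the gas phase came out 3.7 kcal/mol too low.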